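Start with the reactant, `N#CC[C:7]([CH2:1][O:8][CH:6]=[CH2:3])=[CH2:9]`. O8 links two carbon fragments: on one side the vinyl unit of C6 and C3, on the other the allyl unit of C1, C7 and C9. C1, C3, C6 and C9 carry only hydrogens, and O8 is bonded to its two carbons and nothing else. The one group on the reacting atoms stands on C7, the central allyl carbon: a cyanomethyl arm that ends in the cyano group.

Which bonds have to change? C3-C9 forms and O8-C1 breaks. C6-O8 rises to a double bond and C1-C7 rises to a double bond, while C3-C6 drops to a single bond and C7-C9 drops to a single bond. The product is `[CH2:1]=[C:7](CC#N)[CH2:9][CH2:3][CH:6]=[O:8]`, an aldehyde that keeps the cyanomethyl arm on C7.

Where, then, do the two paths part? Both change this same set of bonds. They differ in shape: the reacting atoms form a ring of six atoms at the transition state, a chair on one path and a boat on the other.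

Which shape should have the lower barrier? The forecaster reasoned that the arm on C7 would stand alike in the chair and in the boat. It reasoned that the cyano group would be too far from the reacting atoms to bias one shape over the other. The forecaster assumed that the bare termini would leave the comparison to the intrinsic preference of the six-atom array. The forecaster thought that eclipsing in the boat would raise that shape. The forecaster expected that the chair path would have the lower barrier, and it guessed a width for the gap between the two.

Unless something else is named, an energy here is an electronic energy at ωB97M-V/def2-TZVP on geometries from B3LYP-D3(BJ)/def2-SVP in the gas phase, and a barrier is counted from the reactant at its lowest located minimum. The blind forecast that the chair path would have the lower barrier holds: the barrier in electronic energy above the reactant at its lowest located minimum at ωB97M-V/def2-TZVP//B3LYP-D3(BJ)/def2-SVP in the gas phase on the chair path, 33.2 kcal/mol, is lower than that on the boat path, 37.2 kcal/mol. As for the width, the blind forecast of 6.0 kcal/mol for the gap by which the chair path would lie below the other, both barriers taken in electronic energy above the reactant at its lowest located minimum at ωB97M-V/def2-TZVP//B3LYP-D3(BJ)/def2-SVP in the gas phase, came out 2.0 kcal/mol too large, which counts as a hit.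

Put as a single figure, the barrier in electronic energy above the reactant at its lowest located minimum at ωB97M-V/def2-TZVP//B3LYP-D3(BJ)/def2-SVP in the gas phase of the boat path lies 4.0 kcal/mol above that of the chair path. The chair path is favoured over the boat path, of the paths computed.

What of the two ends of the reaction? Both paths run from one reactant to one product. The reaction energy in electronic energy between the separate, relaxed molecules of the two sides at ωB97M-V/def2-TZVP//B3LYP-D3(BJ)/def2-SVP in the gas phase on the chair path, -16.8 kcal/mol, and that on the boat path, -16.8 kcal/mol, are about the same.

Next come the transition states themselves. Bond orders are Wiberg bond orders in the IAO basis and charges are IAO charges, at B3LYP-D3(BJ)/def2-SVP. Where does each saddle point stand along its path? The transition state is central in both paths. And which of the forming and breaking bonds has moved on further? At the chair transition state, O8-C1 is further along than C3-C9, and O8-C1 is further along than C3-C9 at the boat transition state.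

Beyond the shape, what differs between the two saddle points? The two paths are about the same in the share of its change in bond order that C3-C9 has made, the share of its change in bond order that O8-C1 has made, the charge on O8, the charge on C1 and the charge on C9, all at the transition state. One atom stands outside that list: C3, the vinyl end that takes up the new bond to C9. The calculation has a charge of -0.31 e on C3 at the chair transition state, beside a charge of -0.33 e on C3 at the boat transition state.

A final question remains: how do the two barriers stand when the method behind the geometries also gives the energies? The barrier in electronic energy above the reactant at its lowest located minimum at B3LYP-D3(BJ)/def2-SVP in the gas phase on the boat path, 31.9 kcal/mol, is higher than that on the chair path, 28.4 kcal/mol.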